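Notes to self on one furan cycloaddition. Start with what is drawn. The diene partner is `N#C[c:4]1[cH:3][cH:8]o[cH:7]1`, a five-membered ring with one oxygen. C7 and C8 are the two carbons next to that oxygen, C3 and C4 are the other two, and the cyano group sits on C4. The other partner is `CNC(=O)[CH:1]=[CH2:6]`, where C1 carries the methylamide carbonyl and C6 is the free methylene end. The product is `CNC(=O)[C@@H:1]1[C@H:7]2O[C@H:8]([CH:3]=[C:4]2C#N)[CH2:6]1`. Two bonds form, C8-C6 and C7-C1. C8-C3 drops to a single bond, C4-C7 drops to a single bond, C6-C1 drops to a single bond, and C3-C4 rises to a double bond that keeps the cyano group. The oxygen ends up as a bridge between C7 and C8. At the saddle point the reacting atoms make a ring of six, endo, with the acrylamide s-cis.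

From the structures alone, the forecaster reasoned that the furan would have to give up part of its cyclic stabilisation on the way to the saddle point. It reasoned that the cyano group and the amide carbonyl both pull electron density away, so that the donor-acceptor pairing between the partners should be weak. The forecaster judged the amide to be only a mild activator and expected a barrier on the high side for this type of reaction. For the reaction energy, the forecaster thought that the gain from turning two pi bonds into two sigma bonds would be offset by the lost stabilisation of the furan and by the cost of the bicyclic frame.

Convention before any number: what follows is electronic energy at ωB97M-V/def2-TZVP on geometries from B3LYP-D3(BJ)/def2-SVP in the gas phase wherever nothing else is named, with each barrier counted from the separated molecules. For the saddle point the calculation gives an 18.2 kcal/mol barrier in electronic energy above the separated molecules at ωB97M-V/def2-TZVP//B3LYP-D3(BJ)/def2-SVP in the gas phase. On the height of the climb, the blind forecast of 22.0 kcal/mol for the barrier in electronic energy above the separated molecules at ωB97M-V/def2-TZVP//B3LYP-D3(BJ)/def2-SVP in the gas phase came out 3.8 kcal/mol too high. The blind forecast of -13.0 kcal/mol for the reaction energy in electronic energy between the separate, relaxed molecules of the two sides at ωB97M-V/def2-TZVP//B3LYP-D3(BJ)/def2-SVP in the gas phase came out 2.8 kcal/mol too high.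

Now the other ways to quote this one saddle point. With vibrations at their lowest level included, going from electronic energy to electronic energy with zero-point energy at B3LYP-D3(BJ)/def2-SVP in the gas phase raises the barrier, counted from the separated molecules, by 1.4 kcal/mol. For the thermal step, going from electronic energy to enthalpy at B3LYP-D3(BJ)/def2-SVP in the gas phase moves the barrier, counted from the separated molecules, by 0.7 kcal/mol, which counts as about the same. The free energy of activation is the difference in Gibbs energy between the saddle point and the reactants, entropy term included, at a stated temperature and standard state. In the plain harmonic treatment, going from electronic energy to free energy (harmonic, 1 atm) at B3LYP-D3(BJ)/def2-SVP in the gas phase raises the barrier, counted from the separated molecules, by 14.8 kcal/mol. With the low modes handled differently, going from electronic energy to free energy (low modes after Grimme, 1 atm) at B3LYP-D3(BJ)/def2-SVP in the gas phase raises the barrier, counted from the separated molecules, by 15.3 kcal/mol. Changing the standard state, the value I will quote is a 31.1 kcal/mol barrier in free energy (harmonic, 1 M) above the separated molecules at ωB97M-V/def2-TZVP//B3LYP-D3(BJ)/def2-SVP in the gas phase.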